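Student: Where along the ring opening of this little cage does the top of the hill lie, and how high is it?

Tutor: Let us start with what is drawn. The reactant is `CO[C:6]12N[C:2]1(O)[CH:4]=[N:8]2`. C6 bears a methoxy group and is bonded to two nitrogens, the ring nitrogen that carries a hydrogen and N8. C2 bears a hydroxyl group and is bonded to that same hydrogen-bearing nitrogen and to C4. C6 and C2 are also bonded to each other, so they share a three-membered ring with the hydrogen-bearing nitrogen and a four-membered ring with C4 and N8. C4 carries one hydrogen and is drawn with a double bond to N8. The product is `CO[c:6]1[nH][c:2](O)[cH:4][n:8]1`, a five-membered ring with the same substituents on the same atoms. Comparing the two drawings, C6-C2 breaks, no bond forms and no hydrogen moves.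

What would somebody say who had only these drawings? The forecaster reasoned that the bond shared by the two small rings should be the weakest link of the cage. It reasoned that the lone pairs of oxygen and nitrogen on both carbons could support the stretching bond all along the way. The forecaster judged the step to be very strongly downhill, so it expected a saddle point with the shared bond still only slightly stretched. It expected a small barrier, since even a weak bond should have to stretch somewhat before the gain of the conjugated ring takes over. The forecaster argued that the electrons would reorganise continuously with the stretch, so that no intermediate and no shoulder should appear.

Now we walk along the computed path, and two conventions come with us. For the energies, the level is B3LYP-D3(BJ)/def2-SVP in the gas phase and the energies are given in electronic energy, unless something else is named; a barrier is counted from the minimum at the reactant end of the path. For the bonds, by bond order is meant the Wiberg bond order in the IAO basis, by charge the IAO charge.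

Keep your eye on the bond between the two substituted carbons. Near the reactant end of the walk, 4% into the stretch of the path in which the bonds change, the electronic energy at B3LYP-D3(BJ)/def2-SVP in the gas phase stands at 5.7 kcal/mol above the minimum at the reactant end of the path; C6-C2 is 1.55 Å long (bond order 0.85).

Next, ask where the top is. In the calculation, the transition state comes at 67% of the stretch of the path in which the bonds change. The bond itself has a marker nearby: C6-C2 reaches half of its change at 66% of that stretch. On the position of the saddle point, then: the blind forecast that the transition state would be early does not hold: judged by how far the bond changes have come, the transition state is central.

Look at the same bond again on the product side of the top. There, 76% into the stretch of the path in which the bonds change, the electronic energy at B3LYP-D3(BJ)/def2-SVP in the gas phase stands at 13.7 kcal/mol above the minimum at the reactant end of the path; C6-C2 is 1.81 Å long (bond order 0.36). The blind forecast that the path would run in one stage holds: the path runs in one stage.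

That leaves your second question, the height. The path's own top gives a barrier in electronic energy above the minimum at the reactant end of the path at B3LYP-D3(BJ)/def2-SVP in the gas phase that comes to 14.4 kcal/mol. Single-point energies on the same geometries yield a barrier in electronic energy above the minimum at the reactant end of the path at ωB97M-V/def2-TZVP//B3LYP-D3(BJ)/def2-SVP in the gas phase that comes to 16.3 kcal/mol. As for the height, the blind forecast of 12.0 kcal/mol for the barrier in electronic energy above the minimum at the reactant end of the path at B3LYP-D3(BJ)/def2-SVP in the gas phase was 2.4 kcal/mol too low.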